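A: Start from the bonds. In `C[C:2](C)=[CH:6]/[C:3](N)=[N:1]\O` one new bond is needed: C2-N1 forms. Along the chain, C2-C6 drops to a single bond, C3-C6 rises to a double bond, and C3-N1 drops to a single bond.

B: So nothing breaks outright. What comes of it?

A: The ring compound `C[C:2]1(C)[N:1](O)[C:3](N)=[CH:6]1`. C2 keeps its two methyl groups, N1 keeps its hydroxyl group, C3 keeps its amino group. The drawn ring has four members: C2, N1, C3 and C6.

B: And at the saddle point, which atoms take part?

A: The same ones; the reacting atoms there form a ring of four atoms.

B: Then the questions. How high is the barrier for closing that ring? What does the product cost against the open chain? And how does each answer depend on the level chosen?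

A: A convention before any energy: what follows is electronic energy at B3LYP-D3(BJ)/def2-SVP in the gas phase wherever nothing else is named, with each barrier counted from the minimum at the reactant end of the path. All structures, saddle point and both minima, were optimised there, and every other level is a single point on them.

B: Give me the geometry's own level, then.

A: For the ring closure the calculation finds a barrier of 60.1 kcal/mol in electronic energy above the minimum at the reactant end of the path at B3LYP-D3(BJ)/def2-SVP in the gas phase. The product end comes with a reaction energy of 23.0 kcal/mol in electronic energy between the minima at the two ends of the path at B3LYP-D3(BJ)/def2-SVP in the gas phase.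

B: Next by name is the same level with the dispersion term left off. What is the climb there?

A: That single point yields a barrier of 60.9 kcal/mol in electronic energy above the minimum at the reactant end of the path at B3LYP/def2-SVP//B3LYP-D3(BJ)/def2-SVP in the gas phase. As for the shift, set against B3LYP-D3(BJ)/def2-SVP, B3LYP/def2-SVP//B3LYP-D3(BJ)/def2-SVP moves the barrier, counted from the minimum at the reactant end of the path, by 0.8 kcal/mol, which counts as about the same, both in electronic energy in the gas phase. The two ends are separated by a reaction energy of 23.1 kcal/mol in electronic energy between the minima at the two ends of the path at B3LYP/def2-SVP//B3LYP-D3(BJ)/def2-SVP in the gas phase.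

B: Now the two levels with the other basis set.

A: Taking them in turn, one of them has a barrier of 65.6 kcal/mol in electronic energy above the minimum at the reactant end of the path at M06-2X/def2-TZVP//B3LYP-D3(BJ)/def2-SVP in the gas phase. Here set against B3LYP-D3(BJ)/def2-SVP, M06-2X/def2-TZVP//B3LYP-D3(BJ)/def2-SVP raises the barrier, counted from the minimum at the reactant end of the path, by 5.6 kcal/mol, both in electronic energy in the gas phase. Its value for the product end is a reaction energy of 21.8 kcal/mol in electronic energy between the minima at the two ends of the path at M06-2X/def2-TZVP//B3LYP-D3(BJ)/def2-SVP in the gas phase.

B: And the remaining one?

A: Its single points come to a barrier of 63.2 kcal/mol in electronic energy above the minimum at the reactant end of the path at ωB97M-V/def2-TZVP//B3LYP-D3(BJ)/def2-SVP in the gas phase, along with a reaction energy of 20.9 kcal/mol in electronic energy between the minima at the two ends of the path at ωB97M-V/def2-TZVP//B3LYP-D3(BJ)/def2-SVP in the gas phase.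

B: The shift of that barrier?

A: Set against B3LYP-D3(BJ)/def2-SVP, ωB97M-V/def2-TZVP//B3LYP-D3(BJ)/def2-SVP raises the barrier, counted from the minimum at the reactant end of the path, by 3.1 kcal/mol, both in electronic energy in the gas phase.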